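I begin with the drawing: `C[C:7]#[N+:3][N-:4]/[CH:5]=[C:10](/C1CCCC1)[CH3:1]>>C/[CH:7]=[N:3]/[N:4]=[CH:5]\[C:10](C1CCCC1)=[CH2:1]`. C7 carries a methyl group and stands in a triple bond to N3. N3 is joined to N4, and N4 is joined to the vinyl carbon C5. C10, the far carbon of the vinyl group, carries a cyclopentyl ring and the methyl carbon C1. H1 is bonded to C1.

Now the bonds, left to right. H1-C7 forms. H1-C1 breaks. C1-C10 rises to a double bond. C5-N4 rises to a double bond. C10-C5 drops to a single bond. N3-C7 is drawn triple on the left and double on the right.

The step drawn here, read from left to right, is a [1,6] shift of hydrogen from a methyl group, cis to the dipole on the far carbon of the vinyl group, to the nitrile carbon of an N-vinyl nitrile imine, giving an azine. This shift is one of two rival steps of this nitrile imine, and this calculation does not show it to beat the other, ring closure to a 4H-pyrazole.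

I take this one saddle point and ask my questions. How high is it? Which number do I call the barrier? Where does that number go when I change the kind of energy? Where does it go when I change the level on the same geometries?

I need a reference for all of this. Unless something else is named, an energy here is an electronic energy at ωB97M-V/def2-TZVP on geometries from B3LYP-D3(BJ)/def2-SVP in the gas phase and a barrier is counted from the reactant at its lowest located minimum.

I start from the bare electronic surface, and the calculation places there a barrier that comes to 27.3 kcal/mol above the reactant at its lowest located minimum, in electronic energy at ωB97M-V/def2-TZVP//B3LYP-D3(BJ)/def2-SVP in the gas phase. Next step along the ladder: I find a barrier that comes to 24.7 kcal/mol above the reactant at its lowest located minimum, in electronic energy with zero-point energy at ωB97M-V/def2-TZVP//B3LYP-D3(BJ)/def2-SVP in the gas phase. One rung on, I have a barrier that comes to 23.7 kcal/mol above the reactant at its lowest located minimum, in enthalpy at ωB97M-V/def2-TZVP//B3LYP-D3(BJ)/def2-SVP in the gas phase. Now I move to the free energy and write down a barrier that comes to 26.1 kcal/mol above the reactant at its lowest located minimum, in free energy (harmonic, 1 atm) at ωB97M-V/def2-TZVP//B3LYP-D3(BJ)/def2-SVP in the gas phase. I turn to the soft vibrations, and the computed value is a barrier that comes to 25.7 kcal/mol above the reactant at its lowest located minimum, in free energy (low modes after Grimme, 1 atm) at ωB97M-V/def2-TZVP//B3LYP-D3(BJ)/def2-SVP in the gas phase.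

One choice remains. The standard state of a free energy for a dissolved species is the reference concentration at which that free energy is counted. I switch to it and note a barrier that comes to 26.1 kcal/mol above the reactant at its lowest located minimum, in free energy (harmonic, 1 M) at ωB97M-V/def2-TZVP//B3LYP-D3(BJ)/def2-SVP in the gas phase. The same switch on the soft vibrations leaves me with a barrier that comes to 25.7 kcal/mol above the reactant at its lowest located minimum, in free energy (low modes after Grimme, 1 M) at ωB97M-V/def2-TZVP//B3LYP-D3(BJ)/def2-SVP in the gas phase.

I am done with kinds of energy, so I hold the structures still and turn to the levels. Side by side, one set of structures, the saddle point and the minima on both sides as optimised at B3LYP-D3(BJ)/def2-SVP, gives a barrier in electronic energy above the reactant at its lowest located minimum in the gas phase of 25.7 kcal/mol at B3LYP-D3(BJ)/def2-SVP, 28.0 kcal/mol at M06-2X/6-311+G(d,p), 26.4 kcal/mol at ωB97X-D/def2-SVP, 27.2 kcal/mol at ωB97X-D/def2-TZVP and 27.3 kcal/mol at ωB97M-V/def2-TZVP. I measure each one against the level that made the geometries. For the first comparison, from B3LYP-D3(BJ)/def2-SVP to M06-2X/6-311+G(d,p)//B3LYP-D3(BJ)/def2-SVP the barrier, counted from the reactant at its lowest located minimum, rises by 2.3 kcal/mol; both barriers are in electronic energy in the gas phase. For the second, from B3LYP-D3(BJ)/def2-SVP to ωB97X-D/def2-SVP//B3LYP-D3(BJ)/def2-SVP the barrier, counted from the reactant at its lowest located minimum, moves by 0.7 kcal/mol: the two values count as about the same; both barriers are in electronic energy in the gas phase. For the third, from B3LYP-D3(BJ)/def2-SVP to ωB97X-D/def2-TZVP//B3LYP-D3(BJ)/def2-SVP the barrier, counted from the reactant at its lowest located minimum, rises by 1.5 kcal/mol; both barriers are in electronic energy in the gas phase.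

That leaves one question: where does the step lead?

The step shows a -20.7 kcal/mol reaction energy between the minima at the two ends of the path, in electronic energy at B3LYP-D3(BJ)/def2-SVP in the gas phase. The step has a -28.1 kcal/mol reaction energy between the minima at the two ends of the path, in electronic energy at ωB97M-V/def2-TZVP//B3LYP-D3(BJ)/def2-SVP in the gas phase.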